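Which bonds have to be made and broken in `C1CC([N+:9]([CH-:2][CH:4]=[CH2:6])=[CH2:3])C1>>C1CC([N:9]2[CH:2]=[CH:4][CH2:6][CH2:3]2)C1`? The step drawn here, read from left to right, is a 1,5-electrocyclisation of a C-vinyl azomethine ylide. C3-C6 forms, and you find no bond that breaks. Now look at the reactant. N9 carries the formal plus charge and three carbon neighbours: C3, a methylene end held by a double bond; C2, which bears one hydrogen and the formal minus charge; and a carbon of the cyclobutyl group. C2 is joined by a single bond to C4, which bears one hydrogen and is double-bonded to C6, the other methylene end. What happens to those bonds? N9-C3 drops to a single bond, C4-C6 drops to a single bond, and C2-C4 rises to a double bond. And what do you end up with? A neutral molecule with a five-membered ring of N9, C2, C4, C6 and C3. Every structure stays as optimised in the gas phase; a solvent model changes the energy alone; every barrier is taken from the reactant at its lowest located minimum; the barriers told here are electronic energies, all at B3LYP-D3(BJ)/def2-SVP. This step's barrier stands at 11.1 kcal/mol in a conductor-like polarizable continuum model of acetonitrile and at 10.6 kcal/mol in the SMD (solvation model based on density) continuum model of acetonitrile, a shift of -0.5 kcal/mol with the change of model. In the class as counted, 169 steps, the median shift of the barrier is -0.5 kcal/mol; eight of ten lie between -0.6 kcal/mol and -0.3 kcal/mol; this step belongs to those counted and lies within that span. Turning to a further step of this class, the barrier in the conductor-like model of acetonitrile less 0.5 kcal/mol serves as the estimate of the one in the SMD model of acetonitrile; the margin on that is 0.2 kcal/mol, the span's greatest distance from the median; what the margin covers is the shift's spread among the counted steps, not a model's error. For the step at hand, 11.1 kcal/mol less 0.5 kcal/mol gives 10.6 kcal/mol, the very value computed in the SMD model of acetonitrile, to the tenth; had nothing been taken off, 0.5 kcal/mol would lie between the two.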